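Can you walk me through which bonds change when this peracid meets this alkene?

Gladly. Let us begin at the reactant end of the path, with the step as drawn: `FC(F)(F)[CH:10]=[CH2:6].Fc1cc(F)cc([C:7](=[O:1])[O:2][OH:3])c1>>FC(F)(F)[C@H:10]1[CH2:6][O:3]1.Fc1cc(F)cc([C:7]([OH:1])=[O:2])c1`

The step drawn here, read from left to right, is an epoxidation of an alkene by a peracid (the Prilezhaev reaction).

Take the left side. In `FC(F)(F)[CH:10]=[CH2:6]`, C10 carries the trifluoromethyl group and is double-bonded to the methylene carbon C6. In `Fc1cc(F)cc([C:7](=[O:1])[O:2][OH:3])c1`, C7 is attached to the ring with its two fluorine atoms, double-bonded to O1 and single-bonded to O2; O2 is joined to O3, and O3 carries H3. At this end each of these bonds stands as drawn.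

On the right, `FC(F)(F)[C@H:10]1[CH2:6][O:3]1` is a three-membered ring of two carbons and one oxygen, and `[O:2]=[C:7]([OH:1])c1cc(F)cc(F)c1` is a carboxylic acid. Reading the labels across the arrow, C6-O3 and C10-O3 form, and H3-O1 forms. O3-O2 breaks and O3-H3 breaks. C6-C10 drops to a single bond, C7-O1 drops to a single bond, and O2-C7 rises to a double bond. So O3 passes from the peracid to the alkene, while H3 passes from O3 to O1.

Two conventions go with everything that comes next. The level is B3LYP-D3(BJ)/def2-SVP in the gas phase, the energies are given in electronic energy and a barrier is counted from the complex of the two partners, unless something else is named. Charges are IAO charges and bond orders are Wiberg bond orders in the IAO basis.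

Now follow O3 along the path, with its distances to C6 and C10, its bonds to O2 and H3, and the contact between H3 and O1. 27% of the way along the stretch of the path in which the bonds change, the electronic energy at B3LYP-D3(BJ)/def2-SVP in the gas phase lies 18.5 kcal/mol above the complex of the two partners; C6-O3 measures 2.29 Å (bond order 0.14), C10-O3 measures 2.15 Å (0.16), H3-O1 measures 1.60 Å (0.15), O3-H3 measures 1.01 Å (0.71), O3-O2 measures 1.64 Å (0.77).

Where does the transition state lie? The transition state lies at 50% of the stretch of the path in which the bonds change. At that saddle point the calculation finds a 23.3 kcal/mol barrier above the complex of the two partners, in electronic energy at B3LYP-D3(BJ)/def2-SVP in the gas phase. Beside it stands a 32.0 kcal/mol barrier above the complex of the two partners, in electronic energy at ωB97M-V/def2-TZVP//B3LYP-D3(BJ)/def2-SVP in the gas phase.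

How far have the bond changes come at that point? Judged by how far the bond changes have come at the transition state, 32% on average (under 40% early, over 60% late), the transition state is early; the per cent of the stretch says where it lies on the way, which is another measure.

Do the bonds change together or one after the other? Along the path O3-O2 changes before H3-O1. On the carbon side, along the path O3-H3 lags behind C10-O3. For the two bonds at H3, along the path H3-O1 and O3-H3 change together. As for the profile, the path has a single stage.

Now turn to H3 and O1, and once more to O3 with C6, C10 and O2. 100% of the way along the stretch of the path in which the bonds change, the electronic energy at B3LYP-D3(BJ)/def2-SVP in the gas phase lies 21.4 kcal/mol below the complex of the two partners; C6-O3 measures 1.69 Å (bond order 0.84), C10-O3 measures 1.53 Å (0.89), H3-O1 measures 1.00 Å (0.70), O3-H3 measures 1.60 Å (0.15), O3-O2 measures 2.23 Å (0.04).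

At 100% of that stretch the path is not yet at its end: the energy there lies 35.2 kcal/mol above the minimum at the product end of the path. The calculation gives a reaction energy that comes to -56.6 kcal/mol between the minima at the two ends of the path, in electronic energy at B3LYP-D3(BJ)/def2-SVP in the gas phase.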